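Question: follow the addition of `C[C:6]#[N+:3][O-:8]` to `O=C1[CH:1]=[CH:5]C(=O)C(Cl)=C1` along its computed path, and say where the transition state lies and how high the barrier is.

Two bonds have to be made, C6-C1 and O8-C5, and no bond is broken outright. The labelled reaction is `C[C:6]#[N+:3][O-:8].O=C1C=C(Cl)C(=O)[CH:5]=[CH:1]1>>C[C:6]1=[N:3][O:8][C@H:5]2C(=O)C(Cl)=CC(=O)[C@@H:1]12`. In `C[C:6]#[N+:3][O-:8]` the carbon C6 carries a methyl group and is triply bonded to N3, which bears the formal positive charge; O8, singly bonded to N3, bears the formal negative charge. In `O=C1C=C(Cl)C(=O)[CH:5]=[CH:1]1` the atoms C1 and C5 are the two ends of the ring double bond that carries only hydrogens. Each of them stands next to a carbonyl carbon, and the chlorine sits on the other double bond of the six-membered ring, on the side of C5. In the product `C[C:6]1=[N:3][O:8][C@H:5]2C(=O)C(Cl)=CC(=O)[C@@H:1]12` the bond C6-N3 drops to a double bond and C1-C5 drops to a single bond. C6, N3, O8, C5 and C1 then make up a new five-membered ring, fused to the six-membered one along C1-C5. The reacting atoms form a ring of five atoms at the transition state as well.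

What the drawn structures leave open is put as questions. Does the path pass through an intermediate? Where on the path does the energy reach its top? How long are the two new bonds there, and how long are they beyond the top? How high is the barrier?

Two conventions come before any number. For the energies, the level is B3LYP-D3(BJ)/def2-SVP in the gas phase and the energies are given in electronic energy, unless something else is named; a barrier is counted from the complex of the two partners. For the bonds, by bond order is meant the Wiberg bond order in the IAO basis.

On the question of an intermediate, the path runs in one stage.

Now the top of the path. What there is to look at is the pair of contacts between the two molecules, carbon to carbon on one side and oxygen to carbon on the other, each with its length and its bond order. In the calculation, 39% into the stretch of the path in which the bonds change, the electronic energy at B3LYP-D3(BJ)/def2-SVP in the gas phase stands at 13.6 kcal/mol above the complex of the two partners; C6-C1 is 2.13 Å long (bond order 0.33), O8-C5 is 2.23 Å long (0.25). This point is the saddle point itself: the transition state comes at 39% of the stretch of the path in which the bonds change. As to its character, judged by how far the bond changes have come, the transition state is early.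

Each new bond also has its own mark on the path, the place where its change is midway. For the carbon-carbon bond, C6-C1 is half changed at 49% of the stretch of the path in which the bonds change. For the oxygen-carbon bond, O8-C5 is half changed at 60% of that stretch.

Next comes the product side of the path. The same two distances are the thing to look at, and with them the energy relative to the starting complex. The computed path continues as follows: 77% into the stretch of the path in which the bonds change, the electronic energy at B3LYP-D3(BJ)/def2-SVP in the gas phase stands at 3.9 kcal/mol below the complex of the two partners; C6-C1 is 1.67 Å long (bond order 0.83), O8-C5 is 1.90 Å long (0.62).

The last question is the height of the barrier. The path's own top corresponds to a barrier of 13.6 kcal/mol in electronic energy above the complex of the two partners at B3LYP-D3(BJ)/def2-SVP in the gas phase. A single-point energy on the same geometries yields a barrier of 15.8 kcal/mol in electronic energy above the complex of the two partners at ωB97M-V/def2-TZVP//B3LYP-D3(BJ)/def2-SVP in the gas phase.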